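Let us put the step on the board, unhurried, with the key atoms labelled: `O=[C:1]([CH3:7])[N-:4][O:5][C:2](=O)c1ccccn1>>O=[C:1]=[N:4][CH3:7].O=[C:2](c1ccccn1)[O-:5]`. Three bonds have to change as drawn: C7-N4 forms, C7-C1 breaks and N4-O5 breaks. As drawn, from left to right, this step is a Lossen rearrangement of an O-acyl hydroxamate anion to an isocyanate and a carboxylate ion.

We take the left-hand side atom by atom, and the reactant is `O=[C:1]([CH3:7])[N-:4][O:5][C:2](=O)c1ccccn1`. N4 carries the formal negative charge and stands between the carbonyl carbon C1 and the oxygen O5. C1 also holds the methyl carbon C7. O5 is joined to a second carbonyl carbon, C2, and C2 stands on a six-membered ring with one nitrogen in it. On the right-hand side we write two species, `O=[C:1]=[N:4][CH3:7]` and `O=[C:2](c1ccccn1)[O-:5]`. So C7 has to move from C1 onto N4, and O5 has to leave N4 and stay with C2, which takes the negative charge away on the carboxylate. C1-N4 rises to a double bond in the same step.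

That gives us the atoms to watch, and we need two conventions on the board. Energies are given in electronic energy at B3LYP-D3(BJ)/ma-def2-SVP (with p functions on hydrogen) in a conductor-like polarizable continuum model of water, unless something else is named, and a barrier is counted from the minimum at the reactant end of the path; the geometries were optimised in that medium too. The bond orders are of Wiberg's kind, in the IAO basis.

Now we walk along the path from the reactant end. Where on the way does the transition state lie? The transition state comes at 45% of the stretch of the path in which the bonds change. How high is the climb that takes C7 from C1 to N4? The calculation gives the step a barrier in electronic energy above the minimum at the reactant end of the path at B3LYP-D3(BJ)/ma-def2-SVP (with p functions on hydrogen) in a conductor-like polarizable continuum model of water that comes to 27.1 kcal/mol. Beside it stands a barrier in electronic energy above the minimum at the reactant end of the path at ωB97M-V/def2-TZVP//B3LYP-D3(BJ)/ma-def2-SVP (with p functions on hydrogen) in a conductor-like polarizable continuum model of water that comes to 28.4 kcal/mol.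

At the saddle point our eyes go to C7, N4 and O5. 45% into the stretch of the path in which the bonds change, the electronic energy at B3LYP-D3(BJ)/ma-def2-SVP (with p functions on hydrogen) in a conductor-like polarizable continuum model of water stands at 27.1 kcal/mol above the minimum at the reactant end of the path; C7-N4 is 2.02 Å long (bond order 0.34), C7-C1 is 1.71 Å long (0.58), N4-O5 is 2.19 Å long (0.22). How far have C7-N4, C7-C1 and N4-O5 come at this point? The three forming and breaking bonds have made 50% of their change in bond order at the transition state, on average: by that measure (under 40% early, over 60% late) it is central; where it lies on the way, in per cent of the stretch, is another measure. Along the path the bonds change in one stage.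

Within that stage, do C7-N4 and N4-O5 change as one, or one after the other? Along the path C7-N4 lags behind N4-O5. And how do N4-O5 and C7-C1 stand to each other along the path? Along the path N4-O5 changes before C7-C1. What do those two pairs look like at the transition state itself? N4-O5 is further along than C7-N4 at the transition state, and at the transition state, C7-C1 is less advanced than N4-O5. Where does N4-O5 reach the middle of its change? N4-O5 reaches half of its change at 32% of the stretch of the path in which the bonds change.

Further on we keep C7-N4 in view, with C7-C1 and N4-O5 beside it. 98% into the stretch of the path in which the bonds change, the electronic energy at B3LYP-D3(BJ)/ma-def2-SVP (with p functions on hydrogen) in a conductor-like polarizable continuum model of water stands at 12.9 kcal/mol below the minimum at the reactant end of the path; C7-N4 is 1.51 Å long (bond order 0.90), C7-C1 is 2.11 Å long (0.06), N4-O5 is 2.69 Å long (0.01). At 98% of that stretch the path is not yet at its end: the energy there lies 22.2 kcal/mol above the minimum at the product end of the path. The step carries a reaction energy of -35.1 kcal/mol in electronic energy between the minima at the two ends of the path at B3LYP-D3(BJ)/ma-def2-SVP (with p functions on hydrogen) in a conductor-like polarizable continuum model of water.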